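The question is which bonds change in `C[C@@:9]1(c2ccncc2)[CH2:7][C:8](=O)[O:4]1>>C[C:9](c1ccncc1)=[CH2:7].O=[C:8]=[O:4]` and how high the barrier of this step lies.

C7-C8 breaks, C9-O4 breaks, C7-C9 rises to a double bond and O4-C8 rises to a double bond. These are all the changes that the drawn structures require, and they all concern the four-membered ring of the reactant `C[C@@:9]1(c2ccncc2)[CH2:7][C:8](=O)[O:4]1`. The members of that ring are C9, C7, C8 and O4. C9 carries four single bonds: to a methyl group, to a six-membered ring that holds one nitrogen atom, at the carbon opposite that nitrogen, to C7 and to O4. These four groups are different, so C9 is a stereocentre. C7 is the methylene carbon of the four-membered ring, bonded to C9 and C8. C8 is the carbonyl carbon, bonded to C7 and O4 and double-bonded to an oxygen outside the ring. O4 is the ring oxygen, so the ring is a cyclic ester.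

Of the four ring bonds, two are lost and the other two become double bonds. The ring atoms thus divide into two pairs. C7 and C9 end up as the double bond of `[CH2:7]=[C:9](C)c1ccncc1`, where the methyl group and the six-membered nitrogen ring remain on C9 and C7 is a terminal methylene end. C9 now carries three groups, so the stereocentre is gone. C8 and O4 leave with the carbonyl oxygen as carbon dioxide, `O=[C:8]=[O:4]`, in which C8 carries two double bonds to oxygen. No bond to hydrogen changes, and no bond of the six-membered nitrogen ring is among those that change. Nothing comes in from outside: one molecule gives two, and each heavy atom of the reactant is found in one of the two products. What remains is how high the saddle point between these structures lies.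

No structure was relaxed in a solvent: each number there rests on single points at the gas-phase geometries and is set against the gas phase; energies are electronic, at B3LYP-D3(BJ)/def2-SVP, the barrier counted from the minimum at the reactant end of the path; 0.5 kcal/mol or less counts as about the same. For this ring opening the calculation finds a barrier of 33.8 kcal/mol in the gas phase. Acetonitrile lowers the barrier by 4.1 kcal/mol in the conductor-like model and lowers it by 3.7 kcal/mol in SMD. Toluene lowers the barrier by 2.1 kcal/mol in the conductor-like model and lowers it by 1.7 kcal/mol in SMD. Acetonitrile leaves the barrier 2.0 kcal/mol below where toluene leaves it, both in the conductor-like model. The charges are IAO charges. The labelled atoms are C7, C8, C9 and O4, the ring atoms of the drawn reactant; C7-C8 breaks, C9-O4 breaks, C7-C9 rises to a double bond and O4-C8 rises to a double bond. Signs aside, the labelled atoms bear 0.27 e more charge at the transition state than at the reactant end of the path. Take 100 steps computed alike whose labelled atoms bear over 0.10 e more charge, signs aside, at the transition state: acetonitrile in the conductor-like model lowers the barrier in 64 of them, leaves it about the same in 20 and raises it in 16; this step is among the 64 with the lower barrier; in SMD acetonitrile lowers this step's barrier.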